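The bonds to be made and broken in `O=c1o[cH:5][c:7](-c2ccccc2)[cH:4][cH:1]1.CC(=O)[C:2]#[CH:8]>>CC(=O)[C:2]1=[CH:8][C@H:1]2C(=O)O[C@@H:5]1[C:7](c1ccccc1)=[CH:4]2` are these: C1-C8 and C5-C2 form, and no bond breaks. The step drawn here, read from left to right, is a Diels-Alder reaction of a 2-pyrone with an alkyne. The pyrone `O=c1[cH:1][cH:4][c:7](-c2ccccc2)[cH:5]o1` is a six-membered ring of five carbon atoms and one oxygen atom. Starting from the carbonyl carbon, the ring runs through C1, C4, C7 and C5 to the ring oxygen, which closes the ring back onto the carbonyl carbon. C1, C4 and C5 each carry one hydrogen atom, and C7 carries a phenyl group. Written with localised bonds, the ring has double bonds at C1-C4 and C7-C5 and a single bond at C4-C7. Thus C1 stands next to the carbonyl carbon, and C5 stands next to the ring oxygen. The alkyne `[CH:8]#[C:2]C(C)=O` has a triple bond between C2 and C8, with an acetyl group on C2 and a hydrogen atom on C8. The pairing of the atoms is fixed by the labels: C1 bonds to the hydrogen-bearing C8, and C5 bonds to the acetyl-bearing C2. In the same step, C1-C4 drops to a single bond, C7-C5 drops to a single bond, C4-C7 rises to a double bond and C8-C2 drops to a double bond. The product `CC(=O)[C:2]1=[CH:8][C@@H:1]2[CH:4]=[C:7](c3ccccc3)[C@H:5]1OC2=O` is a bridged bicycle that holds every atom of both molecules. Its new carbocycle is a six-membered ring of C1, C8, C2, C5, C7 and C4, and the lactone unit spans C1 and C5 as a third bridge. C1 now bears hydrogen, C8, C4 and the carbonyl carbon, all through single bonds. C5 now bears hydrogen, C2, C7 and the ring oxygen, also through single bonds. In this class two molecules meet at the saddle point; level, geometries and harmonic frequencies: B3LYP-D3(BJ)/def2-SVP; ideal gases, 298.15 K, 1 atm each; barriers count from the separated molecules. The Gibbs free energy of activation is the electronic barrier plus the changes in zero-point energy and thermal enthalpy, plus the entropy term, which is minus the temperature times the change in entropy. The barrier goes from 13.5 kcal/mol in electronic energy to 26.8 kcal/mol in free energy: by +13.3 kcal/mol. By itself the entropy term is +13.0 kcal/mol: two molecules that moved freely are one unit at the saddle point, and that motion is now vibration. 157 reactions of the class are counted: their median correction is +13.5 kcal/mol, and four of five run from +12.4 kcal/mol to +14.8 kcal/mol; here it lies inside that range. A margin of 1.3 kcal/mol around the electronic barrier plus 13.5 kcal/mol took in at least four in five of these reactions: keep it for a further reaction. For this reaction the sum is 27.0 kcal/mol, the computed barrier 26.8 kcal/mol: a gap of 0.2 kcal/mol, inside the margin.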